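I read the drawn structures. In `CC(C)/[CH:9]=[S+:8]/[O-:4]` the atoms run from O4 to S8 to C9. C9 carries one hydrogen and the isopropyl group. S8 bears the formal positive charge and O4 the formal negative one. C9 is double-bonded to S8. In `[CH:5]#[C:2]c1cccc([N+](=O)[O-])c1` the triple bond joins C2 and C5. C5 is the terminal carbon, with one hydrogen. C2 carries the benzene ring, and that ring has a nitro group in the meta position. So each partner offers two reacting ends: C9 and O4 on one side, C2 and C5 on the other.

Two ends meet two ends, so there are exactly two pairings. I write them down. The path named substituted carbon at carbon is `CC(C)/[CH:9]=[S+:8]/[O-:4].O=[N+]([O-])c1cccc([C:2]#[CH:5])c1>>CC(C)[C@@H:9]1[S:8][O:4][CH:5]=[C:2]1c1cccc([N+](=O)[O-])c1`. There C9-C2 forms and O4-C5 forms. Its product is `CC(C)[C@@H:9]1[S:8][O:4][CH:5]=[C:2]1c1cccc([N+](=O)[O-])c1`, and in that ring the aryl-bearing C2 is bonded to C9. The path named substituted carbon at oxygen is `CC(C)/[CH:9]=[S+:8]/[O-:4].O=[N+]([O-])c1cccc([C:2]#[CH:5])c1>>CC(C)[C@H:9]1[S:8][O:4][C:2](c2cccc([N+](=O)[O-])c2)=[CH:5]1`. There C9-C5 forms and O4-C2 forms. Its product is `CC(C)[C@@H:9]1[CH:5]=[C:2](c2cccc([N+](=O)[O-])c2)[O:4][S:8]1`, and in that ring C2 is bonded to O4. Each product is a ring of five atoms. In both pairings C9-S8 drops to a single bond. The triple bond between C2 and C5 ends as a ring double bond.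

Which pairing should have the lower barrier? I take up what a forecaster made of these structures. The forecaster reasoned that the nitro-bearing alkyne would act as the electron-poor partner. It argued that the attack would land on the alkyne carbon with the strongest acceptor character, and that this should be C5. The forecaster judged that C9 should be the more nucleophilic end of the other partner. That pairing would join C9 to C5 and O4 to C2. The forecaster thought that the isopropyl group and the aryl ring would come close on the path joining C9 to C2. It reasoned that joining C9 to C5 would keep these groups apart. The forecaster expected that the substituted carbon at oxygen path would have the lower barrier.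

Now the barriers. Barriers are counted from the separated molecules; unless something else is named they are given in electronic energy, in the gas phase, at ωB97M-V/def2-TZVP//B3LYP-D3(BJ)/def2-SVP. The blind forecast that the substituted carbon at oxygen path would have the lower barrier does not hold: the barrier in electronic energy above the separated molecules at ωB97M-V/def2-TZVP//B3LYP-D3(BJ)/def2-SVP in the gas phase on the substituted carbon at carbon path, 20.6 kcal/mol, and that on the substituted carbon at oxygen path, 20.3 kcal/mol, are about the same.

Next, the gap between those two. The barrier in electronic energy above the separated molecules at ωB97M-V/def2-TZVP//B3LYP-D3(BJ)/def2-SVP in the gas phase of the substituted carbon at oxygen path and that of the substituted carbon at carbon path lie 0.3 kcal/mol apart, which counts as about the same. The substituted carbon at oxygen path and the substituted carbon at carbon path lie too close to name a winner.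

I walk into each transition state now. In each path the reacting atoms form a ring of five atoms there. By bond order is meant the Wiberg bond order in the IAO basis, by charge the IAO charge, at B3LYP-D3(BJ)/def2-SVP. I begin with the new bonds of the first path. C9-C2 stands at 26% of its change in bond order at the transition state of the substituted carbon at carbon path, and O4-C5 stands at 36% of its change in bond order.

Then the second path, same question. C9-C5 stands at 41% of its change in bond order at the transition state of the substituted carbon at oxygen path, and O4-C2 stands at 17% of its change in bond order. Setting these two bonds side by side, at the transition state of the substituted carbon at oxygen path, C9-C5 is further along than O4-C2.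

Where do the saddle points stand on their paths? The transition state is early in both paths.

Now the charges, atom by atom. I begin at the carbon with the isopropyl group: the charge on C9 at the transition state of the substituted carbon at carbon path, -0.26 e, and that at the transition state of the substituted carbon at oxygen path, -0.27 e, are about the same. At the oxygen end, the charge on O4 at the transition state of the substituted carbon at carbon path, -0.65 e, is more positive than that at the transition state of the substituted carbon at oxygen path, -0.74 e. I move to the alkyne carbons. The first path shows -0.11 e on C2 at the transition state of the substituted carbon at carbon path and -0.09 e on C5. The second path shows -0.22 e on C5 at the transition state of the substituted carbon at oxygen path and 0.03 e on C2.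

Now the two products. The reaction energy in electronic energy between the separate, relaxed molecules of the two sides at ωB97M-V/def2-TZVP//B3LYP-D3(BJ)/def2-SVP in the gas phase on the substituted carbon at carbon path, -53.4 kcal/mol, is higher than that on the substituted carbon at oxygen path, -54.9 kcal/mol.

One more pair of barriers remains. The barrier in electronic energy above the separated molecules at B3LYP-D3(BJ)/def2-SVP in the gas phase on the substituted carbon at carbon path, 8.9 kcal/mol, and that on the substituted carbon at oxygen path, 9.1 kcal/mol, are about the same.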